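Look at what sits on the reacting atoms. In `O=[C:3]=[CH:7]Br` the bromine stands on C7, and C7 is joined by a double bond to C3, which carries a second double bond, to oxygen. In `COC([CH:1]=[O:9])OC` the aldehyde carbon C1 bears a hydrogen and a neighbouring carbon with two methoxy groups, and its double bond goes to O9. What has to happen? C7-C1 forms, C3-O9 forms, C7-C3 drops to a single bond and C1-O9 drops to a single bond. The product, `COC(OC)[C@@H]1OC(=O)[C@H]1Br`, is a four-membered ring.

How high should the climb be? The forecaster reasoned that the aldehyde would enter unactivated. The forecaster thought that the acetal group would stabilise hardly any positive charge at C1. The bromine on C7 should help somewhat, but the forecaster concluded that a real climb would remain. And the energy of the whole step? The forecaster reasoned that two pi bonds would become two single bonds, and that this should release energy. It thought that the bromine and the acetal group would change this little.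

From here on, barriers are counted from the separated molecules; unless something else is named they are given in electronic energy, in the gas phase, at ωB97M-V/def2-TZVP//B3LYP-D3(BJ)/def2-SVP. The calculation finds a 15.8 kcal/mol barrier in electronic energy above the separated molecules at ωB97M-V/def2-TZVP//B3LYP-D3(BJ)/def2-SVP in the gas phase for this step. On the barrier, the blind forecast of 24.0 kcal/mol for the barrier in electronic energy above the separated molecules at ωB97M-V/def2-TZVP//B3LYP-D3(BJ)/def2-SVP in the gas phase came out 8.2 kcal/mol too high. For the whole step the calculation arrives at a reaction energy of -41.3 kcal/mol in electronic energy between the separate, relaxed molecules of the two sides at ωB97M-V/def2-TZVP//B3LYP-D3(BJ)/def2-SVP in the gas phase. The blind forecast of -25.0 kcal/mol for the reaction energy in electronic energy between the separate, relaxed molecules of the two sides at ωB97M-V/def2-TZVP//B3LYP-D3(BJ)/def2-SVP in the gas phase came out 16.3 kcal/mol too high.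

Back to the saddle point: which kind of energy do you mean? Next on the ladder comes a 17.5 kcal/mol barrier in electronic energy with zero-point energy above the separated molecules at ωB97M-V/def2-TZVP//B3LYP-D3(BJ)/def2-SVP in the gas phase. The enthalpy of activation is the heat content of the saddle point minus that of the starting molecules, with zero-point and thermal vibrational energy included. Here you have a 16.8 kcal/mol barrier in enthalpy above the separated molecules at ωB97M-V/def2-TZVP//B3LYP-D3(BJ)/def2-SVP in the gas phase. What about free energy? The step shows a 30.5 kcal/mol barrier in free energy (harmonic, 1 atm) above the separated molecules at ωB97M-V/def2-TZVP//B3LYP-D3(BJ)/def2-SVP in the gas phase. The next variant yields a 31.3 kcal/mol barrier in free energy (low modes after Grimme, 1 atm) above the separated molecules at ωB97M-V/def2-TZVP//B3LYP-D3(BJ)/def2-SVP in the gas phase. A change of standard state leaves you with a 29.4 kcal/mol barrier in free energy (low modes after Grimme, 1 M) above the separated molecules at ωB97M-V/def2-TZVP//B3LYP-D3(BJ)/def2-SVP in the gas phase.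

Where does the count begin? Up to now it began at the separated molecules. Now take the minimum at the reactant end of the path. From there you get a 21.8 kcal/mol barrier in electronic energy above the complex of the two partners at ωB97M-V/def2-TZVP//B3LYP-D3(BJ)/def2-SVP in the gas phase. And the free energy from the same minimum? The step shows a 24.3 kcal/mol barrier in free energy (low modes after Grimme, 1 M) above the complex of the two partners at ωB97M-V/def2-TZVP//B3LYP-D3(BJ)/def2-SVP in the gas phase.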